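Take the drawing from the groups outward: `CCOC(=O)[C:5]1=[CH:3][CH2:8][S:6](=O)(=O)[C@H:2]1C>>CCOC(=O)/[C:5]([CH:3]=[CH2:8])=[CH:2]/C.O=[S:6]=O`. C2 carries a methyl group and one hydrogen, and it is drawn as a defined stereocentre. Its ring neighbour C5 carries the ethyl ester group and is one carbon of the ring double bond. The other carbon of that double bond, C3, has one hydrogen. C8 is a methylene group attached to sulfur. S6 sits between C2 and C8 and carries two oxygens, each drawn double-bonded to it. The starting material is a cyclic sulfone, a five-membered ring of four carbons and one sulfur. At S6 two bonds break, C8-S6 and C2-S6, and the sulfur departs with its two oxygens as sulfur dioxide. The carbons open into a chain, an ester-bearing diene: C3-C5 drops to a single bond, C8-C3 rises to a double bond, and C5-C2 rises to a double bond. C8 is now a terminal methylene, and C2 is a double-bond carbon bearing its methyl group and one hydrogen.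

A card (the numbers of one class's reactions, counted together) of this reaction's class rests on 36 reactions that we have computed ourselves; each is, as drawn, a cheletropic loss of sulfur dioxide from a 3-sulfolene to a diene; they all start from a 2-methyl-3-sulfolene with a group at position 3, or a 2-phenyl-3-sulfolene with a group at position 3 or 4; of each the card counts the path that forms the new stereogenic double bond in the (E) form. The level is ωB97M-V/def2-TZVP//B3LYP-D3(BJ)/def2-SVP in the gas phase, the energies are electronic, and a barrier counts from the minimum at the reactant end of the path. On the card the middle eight tenths of the barriers run from 29.6 kcal/mol to 38.4 kcal/mol, around a median of 36.9 kcal/mol. How far the median of the others carries as an estimate, the members show: left out in turn and given it, they are missed by 2.7 kcal/mol on the mean; for 53% of them it lies within two kcal/mol. This reaction's own estimate, made without it, is 36.9 kcal/mol. The calculation on this reaction itself puts the barrier at 37.2 kcal/mol. This barrier lies inside the span in which eight of ten of the card's barriers lie. The estimate missed by 0.3 kcal/mol, too low; that is smaller than the card's mean error of 2.7 kcal/mol. Of the two breaking bonds the card counts, in each reaction, the shorter and the longer; at the saddle point, the shorter breaking bond (C2-S6 here) measures 2.13 Å to 2.29 Å in eight of ten of the card's reactions, 2.22 Å by the card's estimate and 2.28 Å in the calculation; the longer breaking bond (C8-S6 here) measures 2.41 Å to 2.49 Å in eight of ten of the card's reactions, 2.46 Å by the card's estimate and 2.43 Å in the calculation.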